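Which bonds have to be made and broken between the two sides of `C[C@@:6]1(c2ccncc2)[CH2:4][C:8](=O)[O:9]1>>C[C:6](c1ccncc1)=[CH2:4].O=[C:8]=[O:9]`?

As drawn, from left to right, this step is a loss of carbon dioxide from a beta-lactone ([2+2] cycloreversion to an alkene).

C4-C8 breaks and C6-O9 breaks, and these are the two bonds lost. No atoms that stand apart on the left are joined on the right: C4-C6 rises to a double bond, and O9-C8 rises to a double bond.

What is the molecule on the left? It holds a four-membered ring of three carbons and one oxygen. C6 is bonded to C4 and O9, and C8 links C4 to O9. C4 carries two hydrogens. C8 carries a second oxygen, outside the ring, by a double bond. C6 carries a methyl group and a pyridine ring, joined at the ring carbon opposite the nitrogen; C6 has four different neighbours and is drawn as a stereocentre.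

What stands on the right? Two molecules. One is an alkene, with C4 as its methylene end and C6 as its other carbon, which has three neighbours and is a stereocentre no longer. The other is carbon dioxide, in which C8 stands between O9 and the oxygen that was outside the ring.

Each reaction energy is taken between the separate, relaxed molecules of the two sides; the energies are electronic, in the gas phase; only the level of the energy changes: the geometries are those of B3LYP-D3(BJ)/def2-SVP.

The reaction energy of this step is -9.0 kcal/mol at B3LYP-D3(BJ)/def2-SVP, -7.5 kcal/mol at ωB97M-V/def2-TZVP, a shift of +1.5 kcal/mol.

Over 172 counted steps of this class, shifts run from +0.3 kcal/mol to +1.7 kcal/mol in eight cases of ten, with a median of +1.2 kcal/mol; this step, one of those counted, lies inside that span.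

For a further step of this class, its reaction energy at B3LYP-D3(BJ)/def2-SVP plus 1.2 kcal/mol stands for the one at ωB97M-V/def2-TZVP, allowing 0.9 kcal/mol, that span's farthest reach from its median; it is the shift's spread that the margin measures: how near either level comes to the true value is another matter.

This step by the rule: -9.0 kcal/mol plus 1.2 kcal/mol comes to -7.8 kcal/mol, where ωB97M-V/def2-TZVP gives -7.5 kcal/mol, a gap of 0.3 kcal/mol, inside the margin.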